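Student's question: When `C=[N+]=[N-]` meets `C/C=C/OC`, which way round can the two join, and how high is the barrier each way?

Let us start with what the drawings show. In `[CH2:1]=[N+:4]=[N-:5]` there is a chain of three atoms: C1 is a methylene end, N4 in the middle carries the formal plus charge, and N5 at the far end carries the formal minus charge. In `CO/[CH:9]=[CH:8]/C` the double bond runs between C8 and C9. C9 bears the methoxy group and one hydrogen, while C8 bears the methyl group and one hydrogen.

The two ends of the chain, C1 and N5, must each find one alkene carbon, and there are two ways to pair them. On the methoxy-bearing carbon at nitrogen path, C1-C8 forms and N5-C9 forms: `[CH2:1]=[N+:4]=[N-:5].CO/[CH:9]=[CH:8]/C>>CO[C@@H:9]1[N:5]=[N:4][CH2:1][C@H:8]1C`. The product is `CO[C@@H:9]1[N:5]=[N:4][CH2:1][C@H:8]1C`. On the methoxy-bearing carbon at carbon path, C1-C9 forms and N5-C8 forms: `[CH2:1]=[N+:4]=[N-:5].CO/[CH:9]=[CH:8]/C>>CO[C@@H:9]1[CH2:1][N:4]=[N:5][C@H:8]1C`. The product is `CO[C@@H:9]1[CH2:1][N:4]=[N:5][C@H:8]1C`. Either way a ring of five atoms closes, C1-N4 drops to a single bond, and the bond between C8 and C9 drops to a single bond. The two rings differ in one respect: the methoxy-bearing carbon is bonded to N5 in the first and to C1 in the second.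

Before any energy, here is what a forecaster working only from the structures would say. The forecaster reasoned that the methoxy group on C9 would push electron density toward C8. It reasoned that the occupied orbital of the alkene would then be largest on C8 and that C1 should bond there. The forecaster pictured the carbon-carbon bond forming ahead of the nitrogen-carbon bond. Positive charge on the lagging carbon would then find support from the oxygen lone pair if that carbon were C9. In the other orientation that charge would sit on C8 with only a methyl group to support it. The forecaster expected that the methoxy-bearing carbon at nitrogen path would have the lower barrier.

Now the energies: what follows is electronic energy at ωB97M-V/def2-TZVP on geometries from B3LYP-D3(BJ)/def2-SVP in the gas phase wherever nothing else is named, with each barrier counted from the separated molecules. The blind forecast that the methoxy-bearing carbon at nitrogen path would have the lower barrier does not hold: the barrier in electronic energy above the separated molecules at ωB97M-V/def2-TZVP//B3LYP-D3(BJ)/def2-SVP in the gas phase on the methoxy-bearing carbon at nitrogen path, 21.1 kcal/mol, and that on the methoxy-bearing carbon at carbon path, 21.9 kcal/mol, are about the same.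

Set side by side, the barrier in electronic energy above the separated molecules at ωB97M-V/def2-TZVP//B3LYP-D3(BJ)/def2-SVP in the gas phase of the methoxy-bearing carbon at carbon path and that of the methoxy-bearing carbon at nitrogen path lie 0.8 kcal/mol apart, which counts as about the same. The methoxy-bearing carbon at nitrogen path and the methoxy-bearing carbon at carbon path lie too close to name a winner.

With the energies in hand, look at the saddle points themselves. At each transition state the reacting atoms form a ring of five atoms: C1, N4, N5, C9 and C8. The useful question there is how far each new bond has come. Bond orders are Wiberg bond orders in the IAO basis, at B3LYP-D3(BJ)/def2-SVP.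

Take the methoxy-bearing carbon at nitrogen path: C1-C8 has made 37% of its change in bond order at the transition state of the methoxy-bearing carbon at nitrogen path, and N5-C9 has made 28% of its change in bond order. Turning to the methoxy-bearing carbon at carbon path, C1-C9 has made 38% of its change in bond order at the transition state of the methoxy-bearing carbon at carbon path, and N5-C8 has made 32% of its change in bond order. The mean share of their change in bond order that the two forming bonds have made at the transition state of the methoxy-bearing carbon at nitrogen path, 33%, and that at the transition state of the methoxy-bearing carbon at carbon path, 35%, are about the same.

Where do the saddle points stand along their paths? The transition state is early in both paths. For the pair of forming bonds as a whole, the calculation reports a synchronicity of 0.86 at the transition state of the methoxy-bearing carbon at nitrogen path and a synchronicity of 0.91 at the transition state of the methoxy-bearing carbon at carbon path.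

Now the other end of each path, the two ring products. The reaction energy in electronic energy between the separate, relaxed molecules of the two sides at ωB97M-V/def2-TZVP//B3LYP-D3(BJ)/def2-SVP in the gas phase on the methoxy-bearing carbon at nitrogen path, -37.8 kcal/mol, is lower than that on the methoxy-bearing carbon at carbon path, -36.6 kcal/mol.

Last, the barriers on the level used for the geometries, for you to set beside those given above: the barrier in electronic energy above the separated molecules at B3LYP-D3(BJ)/def2-SVP in the gas phase on the methoxy-bearing carbon at nitrogen path, 17.1 kcal/mol, is lower than that on the methoxy-bearing carbon at carbon path, 18.2 kcal/mol.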